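`CC[n:9]1[n:6][n:3][c:2](C)[n:5]1`

Let us begin with what sits where on the ring. An ethyl group sits on N9 and a methyl group on C2, and both of these atoms are joined to N5, which carries no group of its own. N6 stands next to N9 and N3 stands next to C2, and neither of them carries a group. Here is the step as drawn: `CC[n:9]1[n:6][n:3][c:2](C)[n:5]1>>CC[N-:9][N+:5]#[C:2]C.[N:6]#[N:3]`. As drawn, from left to right, this step is a loss of dinitrogen from a 2,5-disubstituted tetrazole to a nitrile imine.

Let us lay the two sides next to each other on the board. The reactant is a five-membered ring, and the right-hand side holds two separate molecules with no ring at all. Two bonds break, C2-N3 and N9-N6. N6 and N3 stay joined to each other and leave as dinitrogen, drawn with a triple bond. N9 stays on N5 and N5 stays on C2, and those last two atoms are also drawn with a triple bond between them. On that side N9 carries the formal negative charge and N5 the formal positive charge. The ethyl and methyl groups stay on the atoms that held them.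

What would one guess from this drawing alone? The forecaster reasoned that no atom is handed from one fragment to the other. It expected a single transition state with no intermediate on the way. The forecaster thought N9-N6 a weak bond, a single bond between two nitrogens that each carry a lone pair. It reasoned that C2-N3 has partial double-bond character inside the ring, and it expected N9-N6 to stretch first, with C2-N3 lagging. The barrier should pay for breaking up the ring and for building the nitrile imine. The forecaster judged the methyl and ethyl groups to be weak donors, and it expected them to ease that cost only mildly. The new triple bond of dinitrogen should repay the loss of the ring in part, so the whole step should be mildly uphill. With such a step the forecaster expected a transition state that is central.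

Now we turn from the drawing to the calculation, and we fix what its numbers mean. What follows is electronic energy at B3LYP-D3(BJ)/def2-SVP in the gas phase wherever nothing else is named, with each barrier counted from the minimum at the reactant end of the path. Bond orders are Wiberg bond orders in the IAO basis and charges are IAO charges.

What kind of path do we get? The blind forecast that the path would run in one stage holds: the path has a single stage.

We write the two breaking bonds in a column on the board, with a length and a bond order beside each. Where do they stand at the start of the stretch in which they change? 1% into the stretch of the path in which the bonds change, the electronic energy at B3LYP-D3(BJ)/def2-SVP in the gas phase stands at 7.9 kcal/mol above the minimum at the reactant end of the path; C2-N3 is 1.37 Å long (bond order 1.30), N9-N6 is 1.40 Å long (1.21).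

From here we walk up to the saddle point. Where on the path does it lie? The transition state lies at 58% of the stretch of the path in which the bonds change. What do the two bonds look like at that spot? 58% into the stretch of the path in which the bonds change, the electronic energy at B3LYP-D3(BJ)/def2-SVP in the gas phase stands at 44.7 kcal/mol above the minimum at the reactant end of the path; C2-N3 is 1.83 Å long (bond order 0.51), N9-N6 is 2.13 Å long (0.35).

How high is this saddle point? The calculation assigns it a barrier of 44.7 kcal/mol in electronic energy above the minimum at the reactant end of the path at B3LYP-D3(BJ)/def2-SVP in the gas phase. Right beside it we write a barrier of 51.7 kcal/mol in electronic energy above the minimum at the reactant end of the path at ωB97M-V/def2-TZVP//B3LYP-D3(BJ)/def2-SVP in the gas phase. The blind forecast of 42.0 kcal/mol for the barrier in electronic energy above the minimum at the reactant end of the path at B3LYP-D3(BJ)/def2-SVP in the gas phase was 2.7 kcal/mol too low.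

As for the place of the saddle point on the path, the blind forecast that the transition state would be central does not hold: judged by how far the bond changes have come, the transition state is late.

Now we take each of the two breaking bonds on its own. N9-N6 reaches half of its change at 34% of the stretch of the path in which the bonds change. C2-N3 reaches half of its change at 50% of that stretch. On the sequence of the two, the blind forecast that N9-N6 would change before C2-N3 along the path has the numbers leaning its way: they put N9-N6 ahead, though not by enough on every measure for a firm call.

Past the saddle point we stay with the same two bonds, out to the last point we mark on the board. 99% into the stretch of the path in which the bonds change, the electronic energy at B3LYP-D3(BJ)/def2-SVP in the gas phase stands at 33.0 kcal/mol above the minimum at the reactant end of the path; C2-N3 is 2.44 Å long (bond order 0.08), N9-N6 is 2.51 Å long (0.08). At 99% of that stretch the path is not yet at its end: the energy there lies 7.4 kcal/mol above the minimum at the product end of the path. The step carries a reaction energy of 25.6 kcal/mol in electronic energy between the minima at the two ends of the path at B3LYP-D3(BJ)/def2-SVP in the gas phase.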